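Start from the drawing: `CC(=O)[N-:8][N+:4](C)=[CH2:3].C[C:9]#[C:7]C(F)F>>CC(=O)[N:8]1[N:4](C)[CH2:3][C:7](C(F)F)=[C:9]1C`. In the left partner N8 carries the acetyl group and the formal negative charge, N4 carries a methyl group and the formal positive charge, and C3 is a methylene end with two hydrogens, double-bonded to N4. In the alkyne C9 bears a methyl group and C7 a difluoromethyl group. Across the arrow, C3-C7 and N8-C9 are new bonds, and a five-membered ring closes through N8, N4, C3, C7 and C9. C3-N4 drops to a single bond. C7-C9 is drawn triple on the left and double on the right, and the acetyl group stays on N8 in the product.

The step drawn here, read from left to right, is a 1,3-dipolar cycloaddition of an azomethine imine to an alkyne.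

The saddle point and the minima on both sides were optimised at B3LYP-D3(BJ)/def2-SVP, and the other two levels are single points on those optimised structures. Questions for my later self: what does the barrier come to at the level of the geometry, what do the other two levels give, and how large is each shift against the geometry's own level?

Now the energies. Unless something else is named, barriers are counted from the complex of the two partners and given in electronic energy, in the gas phase, at B3LYP-D3(BJ)/def2-SVP. Getting over the saddle point costs a barrier of 12.4 kcal/mol above the complex of the two partners, in electronic energy at B3LYP-D3(BJ)/def2-SVP in the gas phase. Closing the ring at the other end of the path comes with a reaction energy of -54.4 kcal/mol between the minima at the two ends of the path, in electronic energy at B3LYP-D3(BJ)/def2-SVP in the gas phase.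

Next comes M06-2X/6-31G(d), as a single point. For the step, this calculation puts down a barrier of 14.2 kcal/mol above the complex of the two partners, in electronic energy at M06-2X/6-31G(d)//B3LYP-D3(BJ)/def2-SVP in the gas phase. The ring closure carries a reaction energy of -58.1 kcal/mol between the minima at the two ends of the path, in electronic energy at M06-2X/6-31G(d)//B3LYP-D3(BJ)/def2-SVP in the gas phase. Going from B3LYP-D3(BJ)/def2-SVP to M06-2X/6-31G(d)//B3LYP-D3(BJ)/def2-SVP, in electronic energy in the gas phase, raises the barrier, counted from the complex of the two partners, by 1.8 kcal/mol.

Then ωB97X-D/6-311+G(d,p), again as a single point. Crossing the saddle point here takes a barrier of 15.2 kcal/mol above the complex of the two partners, in electronic energy at ωB97X-D/6-311+G(d,p)//B3LYP-D3(BJ)/def2-SVP in the gas phase. For the ring closure the entry is a reaction energy of -55.6 kcal/mol between the minima at the two ends of the path, in electronic energy at ωB97X-D/6-311+G(d,p)//B3LYP-D3(BJ)/def2-SVP in the gas phase. Going from B3LYP-D3(BJ)/def2-SVP to ωB97X-D/6-311+G(d,p)//B3LYP-D3(BJ)/def2-SVP, in electronic energy in the gas phase, raises the barrier, counted from the complex of the two partners, by 2.8 kcal/mol.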